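The bonds that have to be made and broken are read off `C[CH2:3][O:6][C:4](=O)CO>>C[CH:3]=[O:6].O=[CH:4]CO`: C4-H3 forms, C3-H3 and O6-C4 break, and C3-O6 rises to a double bond. One molecule enters, and the hydrogen H3 reaches C4 within it. In the reactant, C3 carries the methyl group, two hydrogens and O6; in `C[CH:3]=[O:6]` it carries the methyl group, one hydrogen and the doubly bonded O6. C4 starts as the carbonyl carbon of the ester group, bearing its carbonyl oxygen, the hydroxymethyl group and O6; in `O=CCO` the hydrogen H3 stands where O6 stood. The hydroxymethyl group holds no bond that changes. One ester gives two aldehydes.

The saddle point and the minima on both sides were optimised at B3LYP-D3(BJ)/def2-SVP in the gas phase, and at that saddle point the reacting atoms C3, H3, C4 and O6 form a ring of four atoms. Every other level below is a single point on those geometries. How high is this saddle point, what separates the two ends of the path, and how far do these numbers differ from level to level? The account concerns energies alone; the order in which the bonds change stays open here.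

Energies are given in electronic energy at B3LYP-D3(BJ)/def2-SVP in the gas phase, unless something else is named, and a barrier is counted from the minimum at the reactant end of the path. Reaching the saddle point costs a barrier of 76.1 kcal/mol in electronic energy above the minimum at the reactant end of the path at B3LYP-D3(BJ)/def2-SVP in the gas phase. For the product side, the calculation gives a 29.6 kcal/mol reaction energy in electronic energy between the minima at the two ends of the path at B3LYP-D3(BJ)/def2-SVP in the gas phase. What part does the dispersion term play in the barrier? At B3LYP-D3(BJ)/def2-SVP, in electronic energy, the D3(BJ) dispersion term moves the barrier, counted from the minimum at the reactant end of the path, by 0.3 kcal/mol, which counts as about the same.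

With the dispersion term removed and the basis set kept, B3LYP/def2-SVP is the first single point to take up. It returns a barrier of 76.3 kcal/mol in electronic energy above the minimum at the reactant end of the path at B3LYP/def2-SVP//B3LYP-D3(BJ)/def2-SVP in the gas phase. On the product side it returns a 29.0 kcal/mol reaction energy in electronic energy between the minima at the two ends of the path at B3LYP/def2-SVP//B3LYP-D3(BJ)/def2-SVP in the gas phase.

Two levels remain, and they share one basis set, which differs from that of the geometry's level. What do the same structures give at the first of the two? The saddle point stands at a barrier of 79.3 kcal/mol in electronic energy above the minimum at the reactant end of the path at M06-2X/def2-TZVP//B3LYP-D3(BJ)/def2-SVP in the gas phase. The product side comes with a 31.7 kcal/mol reaction energy in electronic energy between the minima at the two ends of the path at M06-2X/def2-TZVP//B3LYP-D3(BJ)/def2-SVP in the gas phase. Set against B3LYP-D3(BJ)/def2-SVP, M06-2X/def2-TZVP//B3LYP-D3(BJ)/def2-SVP raises the barrier, counted from the minimum at the reactant end of the path, by 3.2 kcal/mol, both in electronic energy in the gas phase.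

The remaining single points yield a barrier of 77.5 kcal/mol in electronic energy above the minimum at the reactant end of the path at ωB97M-V/def2-TZVP//B3LYP-D3(BJ)/def2-SVP in the gas phase. For the product side they yield a 29.7 kcal/mol reaction energy in electronic energy between the minima at the two ends of the path at ωB97M-V/def2-TZVP//B3LYP-D3(BJ)/def2-SVP in the gas phase. Set against B3LYP-D3(BJ)/def2-SVP, ωB97M-V/def2-TZVP//B3LYP-D3(BJ)/def2-SVP raises the barrier, counted from the minimum at the reactant end of the path, by 1.4 kcal/mol, both in electronic energy in the gas phase.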